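How does the step `[CH3:3][OH:5].FC(F)[C:7](c1cccc(C(F)(F)F)c1)=[O:2]>>[CH2:3]=[O:5].FC(F)[C@H:7](c1cccc(C(F)(F)F)c1)[OH:2]` run from its reactant end to its product end, and how high is its barrier?

The carbonyl carbon C7 carries a difluoromethyl group and an aryl ring, and that ring bears a trifluoromethyl group. C7 is also doubly bonded to O2. In the alcohol `[CH3:3][OH:5]`, the carbon C3 bears three hydrogens, among them H3, and is joined to the hydroxyl oxygen O5, which bears H5. Comparing the two sides of the drawing, H3 moves from C3 to C7 and H5 moves from O5 to O2. Two bonds form, H3-C7 and H5-O2, and two break, H3-C3 and O5-H5. C3-O5 rises to a double bond, and C7-O2 drops to a single bond. As drawn, from left to right, this step is an uncatalysed transfer of two hydrogens from an alcohol to a carbonyl group.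

The forecaster reasoned that both hydrogens would have to move in the same event with no catalyst present. It expected one continuous stage through a single transition state. The forecaster judged that the difluoromethyl group and the substituted ring would make C7 more electrophilic. It reasoned that the alcohol would be a weak hydride donor and that this would keep the barrier up. The forecaster assumed that hydride transfer would drive the process, so H3-C3 should stretch first and H5 should move once O2 had become basic. The forecaster expected a late transition state on the mistaken premise that a heavy-atom bond would have to break; only bonds to hydrogen break, and the C-O bonds merely change order.

Energies are given in electronic energy at B3LYP-D3(BJ)/def2-SVP in the gas phase, unless something else is named, and a barrier is counted from the complex of the two partners. For the bonds, by bond order is meant the Wiberg bond order in the IAO basis, by charge the IAO charge.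

Consider the atoms H3 and H5: at 2% of the stretch of the path in which the bonds change the electronic energy at B3LYP-D3(BJ)/def2-SVP in the gas phase is 12.3 kcal/mol above the complex of the two partners, with H3-C7 at 1.95 Å (bond order 0.05), H5-O2 at 1.62 Å (0.11), H3-C3 at 1.11 Å (0.90), O5-H5 at 0.97 Å (0.77).

Where does the transition state lie? The transition state comes at 47% of the stretch of the path in which the bonds change. At the transition state, H3-C7, H5-O2, H3-C3 and O5-H5 are about equally far along. The blind forecast that the transition state would be late does not hold: judged by how far the bond changes have come, the transition state is central.

How high is the saddle point? The calculation finds a barrier in electronic energy above the complex of the two partners at B3LYP-D3(BJ)/def2-SVP in the gas phase that comes to 32.5 kcal/mol. Beside it stands a barrier in electronic energy above the complex of the two partners at ωB97M-V/def2-TZVP//B3LYP-D3(BJ)/def2-SVP in the gas phase that comes to 36.8 kcal/mol. As for the height, the blind forecast of 36.0 kcal/mol for the barrier in electronic energy above the complex of the two partners at B3LYP-D3(BJ)/def2-SVP in the gas phase lies 3.5 kcal/mol over the calculated value.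

Do H5-O2 and H3-C7 change together or one after the other? Along the path H5-O2 and H3-C7 change together. For the bond that H3 leaves and the bond that H5 enters, H3-C3 reaches half of its change at 46% of the stretch of the path in which the bonds change, and H5-O2 reaches half of its change at 46% of that stretch. On the sequence of these two, the blind forecast that H3-C3 would change before H5-O2 along the path stays open: the calculation does not settle it. The forecast that the path would run in one stage holds: along the path the bonds change in one stage.

Look again at H3 and H5: at 98% of the stretch of the path in which the bonds change the electronic energy at B3LYP-D3(BJ)/def2-SVP in the gas phase is 18.0 kcal/mol above the complex of the two partners, with H3-C7 at 1.11 Å (bond order 0.84), H5-O2 at 0.98 Å (0.78), H3-C3 at 1.82 Å (0.07), O5-H5 at 1.72 Å (0.09).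

The point at 98% of that stretch is not the path's end: its energy stands 14.3 kcal/mol above the minimum at the product end of the path. The calculation gives a reaction energy in electronic energy between the minima at the two ends of the path at B3LYP-D3(BJ)/def2-SVP in the gas phase that comes to 3.7 kcal/mol.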